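`N[C:9](=[CH2:7])[C:8]1(N)C[CH:2]1[CH3:1]`

Six atoms make up the ring in which everything happens at the saddle point: H1, C1, C2, C8, C9 and C7. They can be traced in the starting material `N[C:9](=[CH2:7])[C:8]1(N)C[CH:2]1[CH3:1]`. C8 is a carbon of the cyclopropane and carries an amino group. Its ring neighbour C2 bears the methyl group C1, and H1 is one of the methyl hydrogens. On the other side C8 holds the vinyl unit, with C9, which has the second amino group, and the methylene end C7.

Reading round that loop, the changes are these. H1 leaves the methyl carbon, so C1-H1 breaks, and C7-H1 forms at the methylene end. The cyclopropane opens where C8-C2 breaks. C2-C1 rises to a double bond and C8-C9 rises to a double bond, while C7-C9 drops to a single bond. What comes out is the open chain `N/[C:9]([CH3:7])=[C:8](/N)C[CH:2]=[CH2:1]`, with a terminal alkene at one end and a diamino alkene with a new methyl group at the other.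

The saddle point and the minima on both sides were optimised at B3LYP-D3(BJ)/def2-SVP, and every other level is a single point on those geometries. How high is the barrier for this hydrogen shift with ring opening? What does each of the other levels make of it, and how much energy does the step release?

A word on conventions: energies are given in electronic energy at B3LYP-D3(BJ)/def2-SVP in the gas phase, unless something else is named, and a barrier is counted from the minimum at the reactant end of the path. For the climb to the saddle point, with the saddle point and the minima on both sides kept as optimised at B3LYP-D3(BJ)/def2-SVP, the barrier in electronic energy above the minimum at the reactant end of the path in the gas phase comes to 47.5 kcal/mol at B3LYP-D3(BJ)/def2-SVP, 49.4 kcal/mol at B3LYP/def2-SVP, 55.0 kcal/mol at M06-2X/def2-TZVP and 55.5 kcal/mol at ωB97M-V/def2-TZVP.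

Next the two ends of the path. The geometry's own level yields a -5.3 kcal/mol reaction energy in electronic energy between the minima at the two ends of the path at B3LYP-D3(BJ)/def2-SVP in the gas phase. Leaving out the dispersion term, one obtains a -5.4 kcal/mol reaction energy in electronic energy between the minima at the two ends of the path at B3LYP/def2-SVP//B3LYP-D3(BJ)/def2-SVP in the gas phase. The third level returns a -2.6 kcal/mol reaction energy in electronic energy between the minima at the two ends of the path at M06-2X/def2-TZVP//B3LYP-D3(BJ)/def2-SVP in the gas phase. The fourth has a -3.4 kcal/mol reaction energy in electronic energy between the minima at the two ends of the path at ωB97M-V/def2-TZVP//B3LYP-D3(BJ)/def2-SVP in the gas phase.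

Now the shifts of the barrier, level by level in that order. Set against B3LYP-D3(BJ)/def2-SVP, B3LYP/def2-SVP//B3LYP-D3(BJ)/def2-SVP raises the barrier, counted from the minimum at the reactant end of the path, by 2.0 kcal/mol, both in electronic energy in the gas phase. Set against B3LYP-D3(BJ)/def2-SVP, M06-2X/def2-TZVP//B3LYP-D3(BJ)/def2-SVP raises the barrier, counted from the minimum at the reactant end of the path, by 7.5 kcal/mol, both in electronic energy in the gas phase. Set against B3LYP-D3(BJ)/def2-SVP, ωB97M-V/def2-TZVP//B3LYP-D3(BJ)/def2-SVP raises the barrier, counted from the minimum at the reactant end of the path, by 8.0 kcal/mol, both in electronic energy in the gas phase.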